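What the forecaster could see in this case were the structures, the bonds that change, the level, the medium and the question asked; what it could not see was any number from the calculation. The reaction as drawn is `[C@@H]1(NC[C@H](C)CSc2cccc([c:9]2[O-:3])CC)COc2c(SC1)cccc2.[CH3:1][Br:7]>>c1cc([c:9](c(SC[C@@H](C)CN[C@H]2CSc3ccccc3OC2)c1)[O:3][CH3:1])CC.[Br-:7]`. The step is a displacement of halide from an alkyl halide by an aryloxide. In the substrate the negative charge stands on O3, which is bonded to the ring carbon C9. The two ring carbons next to C9 carry an ethyl group and a sulfur-linked side chain. In the bromomethane, C1 is bonded to Br7. O3-C1 forms and C1-Br7 breaks.

The forecaster pictured a backside attack of O3 on C1. The forecaster reasoned that the methyl carbon was open to attack and that bromide was a good leaving group. The forecaster judged the oxygen a weaker nucleophile than an alkoxide because its charge was spread into the ring, and it expected a barrier to remain. The amine hydrogen of the side chain might reach back to O3 in the reactant, which would push the barrier up slightly. The forecaster reasoned that a strong carbon-oxygen bond should make the step exothermic, and it inferred a somewhat early transition state. C1-Br7 should be stretched beyond its normal length there, and O3-C1 should be long against a normal ether bond. From these points the forecaster inferred one figure for the barrier and one length for each of the two bonds.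

The neural network potential OrbMol v2 yielded the energies and coordinates. Energies are gas-phase electronic energy, counted from the two partners' complex, if nothing else is said.

The height of the climb comes first. The calculation returns a 14.6 kcal/mol barrier. The blind forecast of 13.0 kcal/mol for the barrier lay 1.6 kcal/mol too low. The path began from one starting conformer.

The next question concerns the bonds at the transition state. GFN2-xTB gave the Wiberg bond orders and the charges. The optimised structure carries an O3-C1 bond order of 0.33 at the saddle, a C1-Br7 bond order of 0.56 and a C9-O3 bond order of 1.29. Charge has moved between the partners in this structure: the substrate has given up charge at the saddle point, and the bromomethane has taken up charge at the transition state.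

The lengths remain. The reactant side has C1-Br7 at 1.96 Å at the reactant end, and the saddle point has a C1-Br7 separation of 2.40 Å in the transition state. The forecast of 2.32 Å for C1-Br7 lay 0.08 Å too short. For the bond to oxygen, the product side has O3-C1 at 1.44 Å at the product end, and the saddle point has O3-C1 at 2.01 Å at the saddle point. The guess of 2.03 Å for O3-C1 lay 0.02 Å too long. The potential was fitted to ωB97M-V with def2-TZVPD.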